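Before trusting any barrier, ask what is reacting. Read the structures as drawn. In `C[N:7]=[N+:9]=[N-:5]` a methyl group sits on N7, N9 carries the formal positive charge and the terminal N5 the negative one. In `C/[CH:3]=[CH:1]/C=O` the alkene carbon C1 bears the aldehyde group and C3 bears a methyl group. The product `C[N:7]1[N:9]=[N:5][C@H:3](C)[C@H:1]1C=O` is a ring of five atoms, so two bonds have to appear: N7-C1 forms and N5-C3 forms. The methyl-bearing nitrogen thus ends up beside the aldehyde-bearing carbon. C1-C3 drops to a single bond, and N7-N9 drops to a single bond as well.

At the saddle point the reacting atoms form a ring of five atoms, with the aldehyde's carbonyl group s-trans to the reacting C1-C3 double bond. That saddle point and the minima on both sides were optimised at B3LYP-D3(BJ)/def2-SVP in the gas phase. All other levels are single points on those geometries.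

What must be fixed before a number means anything? The convention: barriers are counted from the separated molecules; unless something else is named they are given in electronic energy, in the gas phase, at B3LYP-D3(BJ)/def2-SVP.

Now the sceptic's questions. How far does the barrier of this step depend on the level named beside it? Which way does each change of level go, and by how much?

Take away the dispersion term while keeping everything else in the name: going from B3LYP-D3(BJ)/def2-SVP to B3LYP/def2-SVP//B3LYP-D3(BJ)/def2-SVP, in electronic energy in the gas phase, raises the barrier, counted from the separated molecules, by 7.0 kcal/mol. Next, keep the basis set and exchange the functional: going from B3LYP-D3(BJ)/def2-SVP to PBE0-D3(BJ)/def2-SVP//B3LYP-D3(BJ)/def2-SVP, in electronic energy in the gas phase, moves the barrier, counted from the separated molecules, by 0.6 kcal/mol, which counts as about the same. Finally change functional and basis set at once: going from B3LYP-D3(BJ)/def2-SVP to ωB97M-V/def2-TZVP//B3LYP-D3(BJ)/def2-SVP, in electronic energy in the gas phase, raises the barrier, counted from the separated molecules, by 6.1 kcal/mol.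

What, then, are the barriers themselves? The geometry's own level yields a barrier of 13.3 kcal/mol in electronic energy above the separated molecules at B3LYP-D3(BJ)/def2-SVP in the gas phase. The first single point puts the step at a barrier of 20.3 kcal/mol in electronic energy above the separated molecules at B3LYP/def2-SVP//B3LYP-D3(BJ)/def2-SVP in the gas phase. The second comes out as a barrier of 12.7 kcal/mol in electronic energy above the separated molecules at PBE0-D3(BJ)/def2-SVP//B3LYP-D3(BJ)/def2-SVP in the gas phase. The third has a barrier of 19.4 kcal/mol in electronic energy above the separated molecules at ωB97M-V/def2-TZVP//B3LYP-D3(BJ)/def2-SVP in the gas phase.

And where does the product lie? Start again with the geometry's own level, where the calculation finds a reaction energy in electronic energy between the separate, relaxed molecules of the two sides at B3LYP-D3(BJ)/def2-SVP in the gas phase that comes to -24.1 kcal/mol. The same sequence of single points continues with a reaction energy in electronic energy between the separate, relaxed molecules of the two sides at B3LYP/def2-SVP//B3LYP-D3(BJ)/def2-SVP in the gas phase that comes to -17.8 kcal/mol. Then comes a reaction energy in electronic energy between the separate, relaxed molecules of the two sides at PBE0-D3(BJ)/def2-SVP//B3LYP-D3(BJ)/def2-SVP in the gas phase that comes to -31.7 kcal/mol. The sequence closes with a reaction energy in electronic energy between the separate, relaxed molecules of the two sides at ωB97M-V/def2-TZVP//B3LYP-D3(BJ)/def2-SVP in the gas phase that comes to -28.2 kcal/mol.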